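The forecaster pictured two ketenes whose ends would suit each other. The drawing in question is `O=[C:6]=[CH:2]C(F)(F)F.CC(C)[C:9](C)=[C:3]=O>>CC(C)[C@:9]1(C)[C:6](=O)[C@@H:2](C(F)(F)F)[C:3]1=O`. As drawn, from left to right, this step is a [2+2] cycloaddition of two ketenes to a cyclobutane-1,3-dione. Partner A is `O=[C:6]=[CH:2]C(F)(F)F`, which bears C2 and C6, and partner B is `C[C:9](=[C:3]=O)C(C)C`, which bears C3 and C9.

What can be read off the drawing alone? Each reactant has a central carbon with one double bond to oxygen and one double bond to carbon. The product has a four-membered ring with two carbonyl groups on opposite corners. Two bonds form, C2-C3 and C6-C9, while C2-C6 and C9-C3 drop to single bonds. Everything beyond those facts is an expectation that needs testing.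

The forecaster reasoned that the trifluoromethyl group on C2 should make C6 strongly electrophilic and C2 a poor nucleophile. The methyl and isopropyl groups on C9 should make that carbon nucleophilic, and C3 should be comparatively tame. First contact was expected from C9 onto C6. The forecaster concluded that C6-C9 should be the shorter distance at the transition state, and that C2-C3 should be considerably longer. The forecaster argued that the match between the partners should ease the electronic barrier. The bimolecular step should add an entropic cost, and the new quaternary center at C9 should add some resistance. The forecaster inferred its free-energy figure for the barrier from that balance. The forecaster judged that the transition state should be central between reactants and product, since one bond would be largely made while the other stayed open.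

Each of those claims can be put to the calculation. Take C6-C9: how far apart are its atoms at the saddle point? The optimised structure has C6-C9 measuring 2.74 Å at the transition state. The forecast of 1.98 Å for C6-C9 came out 0.76 Å too short. The same question goes to C2-C3, where the optimised structure has C2-C3 measuring 1.73 Å. The forecast of 2.65 Å for C2-C3 came out 0.92 Å too long. For comparison, the path closes with C6-C9 measuring 1.54 Å at the product end of the path and C2-C3 measuring 1.55 Å.

How much bonding do those distances carry? Charges are IAO charges and bond orders are Wiberg bond orders in the IAO basis, at B3LYP-D3(BJ)/def2-SVP. The two new links show a bond order of 0.64 for C2-C3 at the transition state and a bond order of 0.13 for C6-C9. The remaining two links stand at a bond order of 1.23 for C2-C6 and a bond order of 1.45 for C9-C3. Progress needs a common scale: C2-C3 stands at 70% of its change in bond order, and C6-C9 stands at 14% of its change in bond order. Averaged over the pair, the two forming bonds have made 42% of their change in bond order on average. The step has a synchronicity of 0.33 at the transition state. Regarding the position along the path, the blind forecast that the transition state would be central holds: the saddle point is central. Does anything intervene between the two ends? The path has a single stage.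

Which way does charge move? Partner A has given up 0.30 e of charge at the transition state, and partner B has taken up 0.30 e of charge at the transition state.

Next comes the question of cost, and it needs a convention. Here, what follows is free energy (low modes after Grimme, 1 M) at ωB97X-D/def2-TZVP on geometries from B3LYP-D3(BJ)/def2-SVP in the gas phase wherever nothing else is named, with each barrier counted from the separated molecules. Which orbital pairing of the two partners lies closer? The gap from the HOMO of partner B to the LUMO of partner A at B3LYP-D3(BJ)/def2-SVP, 3.9 eV, is smaller than the gap from the HOMO of partner A to the LUMO of partner B at B3LYP-D3(BJ)/def2-SVP, 6.9 eV. What does it take to bend each partner into place? The electronic distortion energy of partner B at B3LYP-D3(BJ)/def2-SVP in the gas phase, 31.8 kcal/mol, is larger than that of partner A, 11.2 kcal/mol. The electronic balance then reads as follows in full: the 11.2 kcal/mol of electronic energy to distort partner A, the 31.8 kcal/mol of electronic energy to distort partner B and the electronic interaction energy of -19.5 kcal/mol between them add up to the barrier of 23.5 kcal/mol in electronic energy above the separated molecules at B3LYP-D3(BJ)/def2-SVP in the gas phase.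

What does the whole step deliver? The calculation gives a reaction energy of -12.3 kcal/mol in free energy (low modes after Grimme, 1 M) between the separate, relaxed molecules of the two sides at ωB97X-D/def2-TZVP//B3LYP-D3(BJ)/def2-SVP in the gas phase.

That leaves the height of the climb in free energy, and a sceptic wants it from more than one method. The barrier in free energy (low modes after Grimme, 1 M) above the separated molecules in the gas phase, always with the saddle point and the minima on both sides as optimised at B3LYP-D3(BJ)/def2-SVP, comes to 36.3 kcal/mol at B3LYP-D3(BJ)/def2-SVP, 41.5 kcal/mol at B3LYP-D3(BJ)/def2-TZVP, 39.5 kcal/mol at M06-2X/6-31G(d), 33.8 kcal/mol at PBE0-D3(BJ)/def2-SVP and 43.8 kcal/mol at ωB97X-D/def2-TZVP. The blind forecast of 23.0 kcal/mol for the barrier in free energy (low modes after Grimme, 1 M) above the separated molecules at ωB97X-D/def2-TZVP//B3LYP-D3(BJ)/def2-SVP in the gas phase came out 20.8 kcal/mol too low.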